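Let us put the step on the board and read it slowly: `CCOC(=O)[C:7]#[N+:2][N-:3]C.COC(=O)[C:5]#[N:4]>>CCOC(=O)[c:7]1[n:2][n:3](C)[c:5](C(=O)OC)[n:4]1`. Partner A is `CCOC(=O)[C:7]#[N+:2][N-:3]C`, which bears N2, N3 and C7, and partner B is `COC(=O)[C:5]#[N:4]`, which bears N4 and C5. We begin at the frontier orbitals of each molecule. Partner A offers the HOMO of partner A at -6.5 eV at B3LYP-D3(BJ)/def2-SVP and the LUMO of partner A at -1.2 eV at B3LYP-D3(BJ)/def2-SVP. Partner B offers the HOMO of partner B at -8.9 eV at B3LYP-D3(BJ)/def2-SVP and the LUMO of partner B at -2.1 eV at B3LYP-D3(BJ)/def2-SVP. Which filled orbital faces which empty one across the smaller gap? The gap from the HOMO of partner A to the LUMO of partner B at B3LYP-D3(BJ)/def2-SVP, 4.4 eV, is smaller than the gap from the HOMO of partner B to the LUMO of partner A at B3LYP-D3(BJ)/def2-SVP, 7.7 eV.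

The step drawn here, read from left to right, is a 1,3-dipolar cycloaddition of a nitrile imine to a cyano group. Now we read the drawing atom by atom. Two bonds form, C7-N4 and N3-C5. The product holds a ring of five atoms, three of them nitrogen. C7 carries the ethyl ester group, C5 the methyl ester group, and N3 its methyl group. C7-N2 and N4-C5 are each drawn as triple bonds on the left. Several things are open on the board. Does the path run through one stage or through more? How far has each new bond come at the saddle point? Does charge move at the atoms that meet?

We go to the saddle point, which has a single imaginary frequency of 297i cm-1. The path runs in one stage. How long are the new bonds there? The optimised structure has 2.12 Å for C7-N4 and 2.30 Å for N3-C5 at the transition state. To speak of how far each has come, we fix our terms: by bond order is meant the Wiberg bond order in the IAO basis, by charge the IAO charge, at B3LYP-D3(BJ)/def2-SVP. For the new bonds we find C7-N4 with a bond order of 0.28 at the transition state and N3-C5 with a bond order of 0.19. Counted as progress, the two forming bonds have made 18% of their change in bond order on average. The structure has a synchronicity of 0.84 at the transition state. What of the two triple bonds of the drawing? Here we have C7-N2 with a bond order of 2.00 at the transition state and N4-C5 with a bond order of 2.62. Now the charges at the atoms that meet. The calculation places -0.07 e on C7 at the reactant end of the path and 0.05 e on C7 at the transition state. Across the gap we see -0.19 e on N4 at the reactant end of the path and -0.21 e on N4 at the transition state. Where does this structure lie between reactant and product? This is an early transition state.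

Turning to the climb, here the level is ωB97M-V/def2-TZVP//B3LYP-D3(BJ)/def2-SVP in the gas phase, energies are told in electronic energy and a barrier is measured from the separated molecules, save where something else is named. How high is the barrier? Level after level on the same structures (the saddle point and the minima on both sides, from B3LYP-D3(BJ)/def2-SVP), the barrier in electronic energy above the separated molecules in the gas phase reads 2.0 kcal/mol at B3LYP-D3(BJ)/def2-SVP, 8.7 kcal/mol at M06-2X/def2-TZVP, 7.4 kcal/mol at ωB97X-D/6-311+G(d,p) and 6.7 kcal/mol at ωB97M-V/def2-TZVP. What does it cost to bend each partner into shape, and what comes back from their contact? The 13.8 kcal/mol of electronic energy to distort partner A, the 1.9 kcal/mol of electronic energy to distort partner B and the electronic interaction energy of -13.7 kcal/mol between them add up to the barrier of 2.0 kcal/mol in electronic energy above the separated molecules at B3LYP-D3(BJ)/def2-SVP in the gas phase. Where does the step end? It closes with a reaction energy that comes to -92.7 kcal/mol between the separate, relaxed molecules of the two sides, in electronic energy at ωB97M-V/def2-TZVP//B3LYP-D3(BJ)/def2-SVP in the gas phase.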